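`C/[C:3](C1CC1)=[S+:8]\[O-:6].COC(=O)[CH:5]=[CH2:7]`

Notes to self, for when I come back to this one. Start with what hangs on the reacting atoms. C3 carries a methyl group and a cyclopropyl ring and is double-bonded to S8, which has a formal plus charge. O6 is bonded to S8 and has a formal minus charge. In the other partner, C5 carries the methyl ester group and is double-bonded to C7, a bare methylene end. The reaction as drawn: `C/[C:3](C1CC1)=[S+:8]\[O-:6].COC(=O)[CH:5]=[CH2:7]>>COC(=O)[C@H:5]1[C@@:3](C)(C2CC2)[S:8][O:6][CH2:7]1`.

As drawn, from left to right, this step is a 1,3-dipolar cycloaddition of a sulfine (a thiocarbonyl oxide) to an alkene.

Now read the drawing bond by bond. C3-C5 forms and O6-C7 forms. C3-S8 drops to a single bond, and C5-C7 drops to a single bond. The product as drawn has a five-membered ring. Going round it: C3, S8, O6, C7, C5. In the product C3 holds the methyl group, the cyclopropyl ring, S8 and C5, while C5 holds the ester group, a hydrogen, C3 and C7.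

Conventions for everything below: energies are given in electronic energy at B3LYP-D3(BJ)/def2-SVP in the gas phase, unless something else is named, and a barrier is counted from the complex of the two partners. Also, bond orders are Wiberg bond orders in the IAO basis and charges are IAO charges.

The atoms to watch on the path are C3, C5, O6 and C7. 26% into the stretch of the path in which the bonds change, the electronic energy at B3LYP-D3(BJ)/def2-SVP in the gas phase stands at 11.3 kcal/mol above the complex of the two partners; C3-C5 is 2.62 Å long (bond order 0.11), O6-C7 is 2.19 Å long (0.21).

Where does the transition state lie? The transition state lies at 46% of the stretch of the path in which the bonds change. Judged by how far the bond changes have come, the transition state is early. At the transition state the reacting atoms form a ring of five atoms, and the shape is endo, with the ester carbonyl group s-cis to the C5-C7 double bond.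

How high is this saddle point? The calculation gives a barrier in electronic energy above the complex of the two partners at B3LYP-D3(BJ)/def2-SVP in the gas phase that comes to 15.0 kcal/mol. Right beside it comes a barrier in electronic energy above the complex of the two partners at ωB97M-V/def2-TZVP//B3LYP-D3(BJ)/def2-SVP in the gas phase that comes to 23.4 kcal/mol.

Does the path have one stage or several? The path runs in one stage.

Do C3-C5 and O6-C7 change together or one after the other? O6-C7 reaches half of its change at 49% of the stretch of the path in which the bonds change, and C3-C5 reaches half of its change at 61% of that stretch.

Look again at C3-C5 and O6-C7. 76% into the stretch of the path in which the bonds change, the electronic energy at B3LYP-D3(BJ)/def2-SVP in the gas phase stands at 0.1 kcal/mol below the complex of the two partners; C3-C5 is 2.09 Å long (bond order 0.66), O6-C7 is 1.55 Å long (0.86).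

The point at 76% of that stretch is not the path's end: its energy stands 28.6 kcal/mol above the minimum at the product end of the path. The step comes out with a -28.7 kcal/mol reaction energy in electronic energy between the minima at the two ends of the path at B3LYP-D3(BJ)/def2-SVP in the gas phase. The def2-SVP basis is too small for the bonds of oxidised sulfur. This step's reaction energy is better taken from ωB97M-V/def2-TZVP, which on the same geometries gives -24.4 kcal/mol.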